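Start at the sulfur of `C[S:5]C`. S5 carries two methyl groups, and those two carbons are its only neighbours. What stands on the other molecule? In `CC(C)[C:7](=[O:8])[O:1][OH:3]` you read a run of atoms from C7 through O1 to O3, and H3 closes that run on O3. C7 carries an isopropyl group, a double bond to O8 and a single bond to O1. So the branched carbon of the isopropyl group sits right next to C7, and the carbonyl oxygen O8 sits on C7 as well. O1 and O3 are joined by a single bond, the peroxide link, and O3 holds nothing but O1 and H3.

Now set both molecules beside what stands on the right: `C[S:5]C.CC(C)[C:7](=[O:8])[O:1][OH:3]>>C[S:5](C)=[O:3].CC(C)[C:7]([OH:8])=[O:1]`. As drawn, from left to right, this step is an oxidation of a sulfide or thiophene at sulfur by a peracid.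

Which atom ends up where? Follow the labels. In `C[S:5](C)=[O:3]`, O3 stands on S5 with a double bond, and S5 still holds both its methyl groups. The other product, `CC(C)[C:7]([OH:8])=[O:1]`, keeps the isopropyl group on C7; O8 now carries the former H3, and O1 is the doubly bonded oxygen. The methyl groups and the isopropyl group keep all their bonds from left to right, so you can leave them aside when you count.

How many bonds must go, and how many must come? Two bonds break, O3-O1 and O3-H3. Two bonds form, S5-O3 and H3-O8. So O3, the outer oxygen of the peroxide link, crosses from the peracid to the sulfur, and it leaves its hydrogen behind on the peracid's side. Where does H3 go? It moves from O3 to O8, the carbonyl oxygen of the same molecule.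

That leaves the two bonds at C7. O1-C7 rises to a double bond, and C7-O8 drops to a single bond. What has become of the carbonyl group, then? The double bond that stood between C7 and O8 on the left stands between C7 and O1 on the right, so the two oxygens on C7 have traded roles.

Counted from the complex of the two partners, the energies are electronic, at B3LYP-D3(BJ)/def2-SVP in the gas phase; how far a bond has come is measured by the share made of its change in Wiberg bond order from end to end of the path. 13.2 kcal/mol up to the saddle point, -44.2 kcal/mol from end to end of the path. At the saddle point S5-O3 measures 2.12 Å (bond order 0.46), H3-O8 measures 1.66 Å (bond order 0.14), O3-H3 measures 1.01 Å (bond order 0.72) and O3-O1 measures 1.86 Å (bond order 0.48). On the mean the four forming and breaking bonds have come 28% of their way at the saddle point; the 74 steps of its class computed alike show a median of 26%, eight of ten between 22% and 32%: this step lies inside that span. Of these steps the half with a reaction energy of -41.7 kcal/mol or under has its saddle points at a median of 24%, the other half at 28%: in this class the bonds have come less far at the saddle points of the more downhill steps; this step is of the more downhill half. Three classes computed alike, in the order of their median reaction energies, each with that median and with the median of how far the bonds have come at its saddle points: this step's own class, 74 steps: -41.7 kcal/mol, 26%; 53 steps of the kind a [2+2] cycloaddition of a ketene with an alkene to a cyclobutanone: -28.4 kcal/mol, 41%; 44 steps of the kind a loss of carbon dioxide from a 1,3,4-oxadiazol-2(3H)-one to a nitrile imine: +37.1 kcal/mol, 70%. A next step of this step's class has 6 points to allow for around the class's median: eight of ten or more of its steps keep within that; less far the more downhill that next step is. A basis as small as def2-SVP describes oxidised sulfur poorly. B3LYP-D3(BJ)/def2-SVP puts this step's reaction energy too high: on the same geometries ωB97M-V/def2-TZVP gives -54.2 kcal/mol. At ωB97M-V/def2-TZVP the median reaction energy for this step's class would be about -52 kcal/mol in place of -41.7 kcal/mol.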